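In `[CH:3]#[N+:4][NH-:9].CC(C)C[C:6]#[CH:2]>>CC(C)C[c:6]1[nH:9][n:4][cH:3][cH:2]1` two bonds have to be made, C3-C2 and N9-C6, and no bond has to break. As drawn, from left to right, this step is a 1,3-dipolar cycloaddition of a nitrile imine to an alkyne.

Which atoms end up joined to which? In `[CH:3]#[N+:4][NH-:9]` the chain runs C3, N4, N9, with the triple bond C3-N4, a positive charge on N4 and a negative charge on N9. In `[CH:2]#[C:6]CC(C)C` the triple bond C2-C6 carries a hydrogen on C2 and the branched alkyl chain on C6. C3 meets the hydrogen-bearing end C2, and N9 meets C6, the carbon with the chain. The ring as drawn on the right runs through C3, N4, N9, C6 and C2, with the chain on C6 and a hydrogen on N9.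

How high is the pass between the two molecules and this ring? The setting, unless another is named: electronic energy, ωB97M-V/def2-TZVP//B3LYP-D3(BJ)/def2-SVP, the gas phase, with a barrier measured from the separated molecules. At the saddle point the reacting atoms form a ring of five atoms. The calculation finds a barrier of 9.7 kcal/mol in electronic energy above the separated molecules at ωB97M-V/def2-TZVP//B3LYP-D3(BJ)/def2-SVP in the gas phase.

Does the count have another starting point? The two partners also form a complex, and that complex is a starting point of its own. The same saddle point carries a barrier of 14.5 kcal/mol in electronic energy above the complex of the two partners at ωB97M-V/def2-TZVP//B3LYP-D3(BJ)/def2-SVP in the gas phase. How far apart do the two starting points lie? Counted from the complex of the two partners the barrier in electronic energy at B3LYP-D3(BJ)/def2-SVP in the gas phase is 6.6 kcal/mol higher than counted from the separated molecules. One caution: in a basis of this size each partner borrows the other's basis functions once the two are close, which lowers the complex and the transition state by a few kcal/mol against the separated molecules (basis-set superposition).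

What happens to the barrier when the structures stay fixed and the energy alone is taken at other levels? One set of structures, the saddle point and the minima on both sides as optimised at B3LYP-D3(BJ)/def2-SVP, gives a barrier in electronic energy above the separated molecules in the gas phase of 6.7 kcal/mol at B3LYP-D3(BJ)/def2-SVP, 6.2 kcal/mol at PBE0-D3(BJ)/def2-SVP, 10.0 kcal/mol at ωB97X-D/6-311+G(d,p) and 9.7 kcal/mol at ωB97M-V/def2-TZVP.

Two comparisons start from the level of the geometry. Going from B3LYP-D3(BJ)/def2-SVP to PBE0-D3(BJ)/def2-SVP//B3LYP-D3(BJ)/def2-SVP, in electronic energy in the gas phase, moves the barrier, counted from the separated molecules, by 0.5 kcal/mol: the two values count as about the same. Going from B3LYP-D3(BJ)/def2-SVP to ωB97X-D/6-311+G(d,p)//B3LYP-D3(BJ)/def2-SVP, in electronic energy in the gas phase, raises the barrier, counted from the separated molecules, by 3.3 kcal/mol.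

Where does the step lead? The two open-chain molecules end as the single ring `CC(C)C[c:6]1[cH:2][cH:3][n:4][nH:9]1`, with C3-C2 and N9-C6 in place. The step has a reaction energy that comes to -103.4 kcal/mol in electronic energy between the minima at the two ends of the path at B3LYP-D3(BJ)/def2-SVP in the gas phase. The path has a reaction energy that comes to -106.2 kcal/mol in electronic energy between the minima at the two ends of the path at ωB97M-V/def2-TZVP//B3LYP-D3(BJ)/def2-SVP in the gas phase.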